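`N#CC[C@H:3]1[CH2:2][C:9](=O)[CH2:6]1`

C3 carries one hydrogen and a side chain, a methylene group that ends in a cyano group. C9 is the ketone carbon and carries the carbonyl oxygen. C2 and C6 are plain methylene carbons with two hydrogens each, and each of them is bonded to both C3 and C9. The cyano group stands on none of these atoms: one methylene group lies between it and C3. Of the ring carbons, C3 alone has a carbon substituent outside the ring, and C9 alone has oxygen.

The step as drawn is `N#CC[C@H:3]1[CH2:2][C:9](=O)[CH2:6]1>>N#CC[CH:3]=[CH2:6].O=[C:9]=[CH2:2]`. The molecule on the left, `N#CCC1CC(=O)C1`, is a ring of four carbons holding one ketone group. On the right stand the alkene `C=CCC#N` and the ketene `C=C=O`.

The step drawn here, read from left to right, is a [2+2] cycloreversion of a cyclobutanone to a ketene and an alkene.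

Walk round the ring as drawn: C3 is bonded to C2, C2 to C9, C9 to C6, and C6 back to C3. Of these four ring bonds, two break, C2-C3 and C6-C9. They share no atom, so the ring opens into two fragments of two carbons each. C2-C3 joins a methylene carbon to the substituted carbon, and C6-C9 joins a methylene carbon to the ketone carbon.

The other two ring bonds stay. C3-C6 rises to a double bond, and this is the double bond of the alkene, with C3 still holding its hydrogen and its side chain and C6 as a methylene end. C2-C9 rises to a double bond as well. C9 then stands between two double bonds, one to oxygen and one to C2, and that arrangement is the ketene, with C2 as its methylene end.

No hydrogen moves in this step. The cyano group and the methylene group beside it come through as drawn, and the oxygen stays on C9. One molecule on the left gives two on the right: C3 and C6 leave with the side chain, C2 and C9 with the oxygen.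

A bond's progress is the share made of its change in Wiberg bond order from end to end of the path; the energies, electronic, in the gas phase, at B3LYP-D3(BJ)/def2-SVP, count from the minimum at the reactant end of the path.

53.5 kcal/mol up to the saddle point, +22.9 kcal/mol from end to end of the path.

At the saddle point C2-C3 measures 2.55 Å (bond order 0.32) and C6-C9 measures 1.75 Å (bond order 0.61).

At the saddle point the two breaking bonds have come 52% of their way on the mean; its class, 32 steps computed alike, has a median of 52%, with eight of ten from 49% to 56%: this step lies inside that span.

Halved at the median of their reaction energies, +22.7 kcal/mol, these steps show a median of 51% at the saddle points of the less uphill half and of 52% in the other half: in this class the two halves do not part clearly; this step is of the more uphill half.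

Its class beside two others computed alike, in the order of their median reaction energies; each gives that median and the median of how far the bonds have come at the saddle points: 258 steps of the kind a 1,3-dipolar cycloaddition of an azomethine ylide to an alkene: -43.0 kcal/mol, 27%; 37 steps of the kind a transfer of two hydrogens from formic acid to an imine, drawn as one step: -17.3 kcal/mol, 50%; this step's own class, 32 steps: +22.7 kcal/mol, 52%.

Over the steps of this step's class the bond in C2-C3's place is the further along at the saddle point in 97 of every 100, the one in C6-C9's place in 0; in 3 the two are level or no call can be made; in this step C2-C3 is the further along.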